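`O=[N+]([O-])c1cc([C:6](C(Cl)Cl)=[O:1])ccc1NC1CC1.[IrH+:5]<-1<-2<-3<-45(<-[cH]6[cH]4[cH]3[cH-]1[cH]62)<-[NH:7](C)CC[O:4]5`

Next to the metal Ir5 sit the hydride H5 and its ligands, and here is the step, an iridium hydride with an aryl ketone: `O=[N+]([O-])c1cc([C:6](C(Cl)Cl)=[O:1])ccc1NC1CC1.[IrH+:5]<-1<-2<-3<-45(<-[cH]6[cH]4[cH]3[cH-]1[cH]62)<-[NH:7](C)CC[O:4]5>>O=[N+]([O-])c1cc([C@H:6](C(Cl)Cl)[OH:1])ccc1NC1CC1.[Ir+:5]<-1<-2<-3<-45(<-[cH-]6[cH]1[cH]4[cH]3[cH]62)[O:4]CC[N:7]5C`. The ligands on Ir5 at the start include cyclopentadienyl and an amino alkoxide. N7 carries H7 and a methyl group, and an ethylene chain joins N7 to O4. The ketone has a dichloromethyl group on C6, with O1 as its carbonyl oxygen, and its aromatic ring holds a nitro group and a cyclopropylamino group. Arrows in the drawing mark atoms through which ligands lend electrons to the metal, and arrows from neighbouring carbons stand for one side-on hold. The whole is neutral, as the charges drawn on the metal and on its ring cancel. At the start and at the end the two drawn molecules lie together as one complex. What happens here is the reduction of a carbonyl group by an iridium hydride and the amine bound beside it. By the drawing, C6-H5 and O1-H7 form, and Ir5-H5 and N7-H7 break. The origin of both geometries and energies is the neural network potential OrbMol v2. The aromatic ring on C6 faces the ring ligand of Ir5, and the opposite arrangement was not computed.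

The forecaster saw the drawing, the kind of step, the method and a note on the starting form, but no number. The forecaster took the step as a concerted outer-sphere transfer, with the ketone kept off iridium and H5 moving to C6 as H7 moved to O1. It pictured the start as a hydrogen-bonded pair needing little reorganisation. It judged the dichloromethyl and nitro groups strongly activating, only partly offset by the donating amino group, and reasoned that the cyclopentadienyl anion and the alkoxide made the hydride electron-rich, which pointed to a low barrier. Reducing this electron-poor carbonyl seemed moderately downhill, helped by alkoxide donation into the vacated metal site and by hydrogen bonding from the new alcohol, though the strong bonds to H5 and H7 were lost. From a low barrier and a downhill step together the forecaster expected an early saddle point, with C6-H5 still long and Ir5-H5 only slightly stretched.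

Now the calculation. OrbMol v2 was fitted to ωB97M-V/def2-TZVPD; a small network taught at this level on similar steps corrected the electronic energies. Electronic energies hold no zero-point energy, while a hydrogen moves in this step. Gas-phase electronic energy is meant, measured from the first minimum. The step carries an activation barrier of 16.4 kcal/mol. Just one starting conformer and arrangement of the partners was followed. The guess for the barrier, 6.0 kcal/mol, turned out 10.4 kcal/mol too low. The end lies 2.3 kcal/mol above the start. The guess of -7.0 kcal/mol for the end minus the start came out 9.3 kcal/mol too low.

Take the hydride first. Ir5-H5 is 1.59 Å in the reactant form and 1.94 Å in the transition state. The forecast of 1.72 Å for Ir5-H5 at the transition state lay 0.22 Å too short. C6-H5 runs from 1.24 Å in the transition state to 1.10 Å in the product form. For C6-H5 in the transition structure the guess was 1.60 Å, 0.36 Å too long. Then comes the proton on nitrogen. In the reactant form N7-H7 is 1.02 Å, at the transition state 1.07 Å. The angle N7-H7-O1 measures 166° at the saddle point. In the product form O1-H7 measures 0.98 Å. No length is given for O1-H7 in the transition state, where the method is less certain. The remaining framework completes the picture. At the transition state O1-C6 stands at 1.30 Å; it is 1.21 Å in the reactant form and 1.41 Å in the product form. Ir5-N7 is 2.14 Å in the reactant form, 2.11 Å at the saddle and 1.96 Å in the product form. At the transition state Ir5-O4 stands at 1.98 Å; it is 2.05 Å in the reactant form and 1.95 Å in the product form.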